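Look at this step with me: `c12cc(F)ccc2nc(s1)NC[C@@]1(C)[CH2:6][C@@H:8](CC(C1)(C)C)[O:1][C:4](C)=[O:7]>>C[C:4]([OH:7])=[O:1].c12c(cc(cc2)F)sc(n1)NC[C@]1([CH:6]=[CH:8]CC(C1)(C)C)C`. The forecaster pictured a single cyclic transition state in which O7 would reach across and take H6 from C6 as O1-C8 broke.

The reaction is a loss of acetic acid from an acetate.

Now read the drawing for yourself. In the reactant the acetate is bound to the ring carbon C8 through O1, and the neighbouring ring carbon C6 carries H6. In the products O7 carries the former H6 in acetic acid, C4-O7 has become a single bond and C4-O1 a double bond, and C6 and C8 share a ring double bond. So O7-H6 forms, while O1-C8 and C6-H6 break.

What would a forecaster make of that with nothing but the structures to go on? The forecaster reasoned that O1-C8 would stretch well ahead of the proton transfer. It thought that C8 would carry some positive charge and the acetate unit some negative charge. It argued that a secondary centre at C8 should lower the barrier slightly. It judged that no aryl or other conjugating group would offer large stabilisation at C8 or C6. The forecaster expected the free energy barrier to stay close to the enthalpy barrier because the cyclic transition state should freeze only a few rotations. It pictured H6 slightly closer to the accepting oxygen O7 than to C6. From all this the forecaster guessed one value for the barrier and one length each for O7-H6 and O1-C8.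

What comes out of the calculation?

The origin of both geometries and energies is OrbMol v2, a neural network potential. The potential imitates ωB97M-V in def2-TZVPD. A small network taught on similar steps at the potential's target DFT level corrected the electronic energies. Gas-phase free energy (Grimme's treatment of low modes, 298 K, 1 atm) is meant, counted from the minimum on the reactant side.

What is the barrier? You are looking at a 40.0 kcal/mol barrier. The blind forecast of 44.5 kcal/mol for the barrier ended up 4.5 kcal/mol too high. The step as a whole comes with a 4.5 kcal/mol reaction energy, from the first minimum to the last, with the products together as one complex. One initial conformer underlies the barrier.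

How far have the bonds changed at the transition state? The bond orders are of Wiberg's kind, taken from GFN2-xTB. Take the acetate unit to begin with. Around C4 you find a bond order of 1.41 for C4-O7 in the transition structure and a bond order of 1.50 for C4-O1. In the ring, the calculation yields a bond order of 1.37 for C8-C6.

Now the bond that breaks at C8. It shows a bond order of 0.26 for O1-C8. The calculation sets O1-C8 at 1.45 Å at the start of the path beside O1-C8 of length 2.09 Å at the saddle point. The guess of 2.12 Å for O1-C8 lay 0.03 Å too long.

And what about H6 itself? Its two partners show a bond order of 0.50 for C6-H6 and a bond order of 0.30 for O7-H6. On the carbon side you can compare C6-H6 at 1.09 Å at the start of the path with C6-H6 at 1.28 Å in the transition state. On the acid side, the optimised structures give O7-H6 measuring 0.98 Å at the path's product end and O7-H6 at 1.37 Å at the saddle. So the forecaster's picture of H6 slightly closer to O7 than to C6 did not hold. The guess of 1.28 Å for O7-H6 came out 0.09 Å too short. The correction enters the electronic energy only, and the thermal terms are the potential's own.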